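Looking at `[H]/[N:9]=[C:6](/CC)C[CH:2](C)[C:1](C)=O>>CC[C:6]1([NH:9][C:1](C)=O)C[CH:2]1C`, what has to happen at C2-C6, C1-N9, C2-C1 and C6-N9, and how far is the barrier of a step like this corrected?

Sorted by what happens to the bonds, this step stands with steps that start from one molecule, from a public data set, recomputed at one level, in which likewise a carbon-carbon bond forms, a carbon-nitrogen bond forms, a carbon-carbon bond breaks and a carbon-nitrogen double bond becomes a single bond. In the steps of one class the same bonds change and the same ones share an atom; the members have at most 10 non-hydrogen atoms.

Let us start with the bonds themselves. Two bonds have to be made, C2-C6 and C1-N9, and one has to be broken, C2-C1, while C6-N9 drops to a single bond. The starting material is a single open-chain molecule holding an imine and a ketone. C6 is the imine carbon: it carries the double bond to N9, an ethyl group and a methylene group, and N9 carries one hydrogen. That methylene group links C6 to C2. C2 bears a methyl group and one hydrogen, and it is also bonded to C1. C1 is the ketone carbon of an acetyl group, with a methyl group and a doubly bonded oxygen. Read along the backbone, the sequence of atoms is N9, C6, the methylene carbon, C2, C1. At the saddle point the reacting atoms C1, C2, C6 and N9 form a ring of four atoms. In the product, the new C2-C6 bond closes a cyclopropane ring of three carbons, C2, C6 and the methylene carbon. The new C1-N9 bond makes an amide: the acetyl group now stands on N9, and that nitrogen is singly bonded to the ring carbon C6.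

In this class one molecule passes through the saddle point; level, geometries and harmonic frequencies: B3LYP-D3(BJ)/def2-SVP, gas phase; both barriers count from the minimum at the reactant end of the path. Zero-point energy is what a molecule's vibrations keep at absolute zero; a barrier takes in its change from starting point to saddle point. This step's barrier: 75.0 kcal/mol in electronic energy, 73.5 kcal/mol with zero-point energy; the correction is -1.5 kcal/mol. Among 99 steps of this class the correction runs from -3.3 kcal/mol to -1.5 kcal/mol in four cases of five, with -2.4 kcal/mol as its median; the step told here lies at the upper end of that range. With only the electronic barrier of a further step in hand: take off 2.4 kcal/mol, keep 0.9 kcal/mol as margin; at least four of five counted steps lay inside. 75.0 kcal/mol less 2.4 kcal/mol leaves 72.6 kcal/mol; computed: 73.5 kcal/mol; the gap, 0.9 kcal/mol, lies inside the margin.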